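On the ring of `C[C@@H:2]1[CH:6]=[C:7](Oc2ccccc2)[CH2:3][S:5]1(=O)=O`, a methyl group sits on C2, which also carries one hydrogen and is the stereogenic centre of the molecule as drawn. C3, the other carbon bonded to sulfur, is a methylene. A phenoxy group, joined through its oxygen, sits on C7, which is bonded to C3; the ring double bond joins C7 to C6, and C6 carries one hydrogen and is bonded to C2. The methyl group thus stands on a saturated ring carbon and the phenoxy group on a double-bond carbon, with C6 lying between those two carbons. S5 bears two oxo oxygens and links C2 to C3, which completes a five-membered ring.

The reaction as drawn is `C[C@@H:2]1[CH:6]=[C:7](Oc2ccccc2)[CH2:3][S:5]1(=O)=O>>C/[CH:2]=[CH:6]/[C:7](Oc1ccccc1)=[CH2:3].O=[S:5]=O`, and in it the sulfur leaves the ring. C2-S5 breaks and C3-S5 breaks. C2-C6 rises to a double bond, C7-C3 rises to a double bond, and C6-C7 drops to a single bond.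

One molecule gives two: the open-chain diene `[CH2:3]=[C:7](/[CH:6]=[CH:2]/C)Oc1ccccc1` and sulfur dioxide, `O=[S:5]=O`, which takes S5 with its two oxygens. The carbon chain of the diene runs from the methyl group through C2, C6 and C7 to C3. The methyl group remains on C2, which is now a double-bond carbon with one hydrogen, and the stereogenic centre of the ring is gone; the double bond at C2 is drawn in the (E) form. The phenoxy group remains on C7, an inner carbon of the diene, and C3 is its terminal methylene. The phenyl ring and the oxygen that links it to C7 change no bond as drawn.

This reaction's class has a card, which rests on 36 reactions of our own computing; each is, as drawn, a cheletropic loss of sulfur dioxide from a 3-sulfolene to a diene, and has a path that joins its two ends; all of them are computed here along the path that forms the new stereogenic double bond in the (E) form, start from a 3-sulfolene with groups at position 2 or 5 and at position 3 or 4, and vary in the group on a double-bond carbon of 3-sulfolene, with a fixed methyl group on the saturated ring carbon on the far side of the double bond; the card was counted without this reaction, of which the same holds. Energies are electronic energies at ωB97M-V/def2-TZVP//B3LYP-D3(BJ)/def2-SVP in the gas phase; a barrier counts from the minimum at the reactant end of the path. From 31.3 kcal/mol to 33.3 kcal/mol run the middle eight tenths of the card's barriers; their median, 32.4 kcal/mol, is what the card estimates for this reaction. The card's test on itself: each member is left out in turn and given the median of the others; the mean absolute error is 0.7 kcal/mol, and 97% of the estimates lie within two kcal/mol. For this reaction the calculation gives a barrier of 30.5 kcal/mol. This barrier lies under the lower end of the span in which eight of ten of the card's barriers lie. The estimate missed by 1.9 kcal/mol, too high; that is larger than the card's mean error of 0.7 kcal/mol. At the saddle point, C2-S5: between 2.42 Å and 2.48 Å in eight of ten of the card's reactions, 2.46 Å in their median, which is the estimate, 2.43 Å in the calculation, 0.03 Å apart; C3-S5: between 2.10 Å and 2.20 Å in eight of ten of the card's reactions, 2.14 Å in their median, which is the estimate, 2.06 Å in the calculation, 0.08 Å apart. As judged by how far its bonds have changed, the saddle point is central.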